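Question: which bonds have to be made and broken in `C/[C:2]([CH:5]=[CH2:6])=[CH:9]\COC/[CH:8]=[CH:1]/C(F)(F)F>>C[C:2]1=[CH:5][CH2:6][C@H:1](C(F)(F)F)[C@H:8]2COC[C@H:9]12`, and what stands at each reacting atom?

The step drawn here, read from left to right, is an intramolecular Diels-Alder reaction.

Answer: two bonds form, C6-C1 and C9-C8. No connection between two atoms is cut in this step; the four other changes are changes of bond order. C2-C9, C1-C8 and C6-C5 each drop to a single bond, and C5-C2 rises to a double bond.

The reactant is one open-chain molecule with no ring in it. Its diene is the row of four carbons C6, C5, C2 and C9, with double bonds at C6-C5 and C2-C9. C6 is an unsubstituted methylene end, and C5 bears one hydrogen. C2 bears a methyl group. C9 bears one hydrogen and the chain that leads to the second reacting part of the molecule. That chain consists of a methylene group, an ether oxygen and a second methylene group, and it ends at C8. The second reacting part is the double bond C1-C8. C8 bears one hydrogen and the chain, while C1 bears one hydrogen and the trifluoromethyl group. C6 thus meets the carbon with the trifluoromethyl group, and C9 meets the carbon with the chain.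

The product has two new rings that share the bond C9-C8. One is a six-membered ring of the carbons C2, C5, C6, C1, C8 and C9, and the other is a five-membered ring that contains the ether oxygen. The methyl group on C2 now stands on the double bond C5-C2, C6 is a ring methylene group, and C1, C8 and C9 are stereocentres with one hydrogen each.

B3LYP-D3(BJ)/def2-SVP, gas phase, for energies, geometries and harmonic frequencies alike; in this class one molecule passes through the saddle point, and both barriers count from the reactant at its lowest located minimum. Zero-point energy is what a molecule's vibrations keep at absolute zero; a barrier takes in its change from starting point to saddle point. This reaction's barrier: 20.6 kcal/mol in electronic energy, 20.6 kcal/mol with zero-point energy; the correction is 0.0 kcal/mol. 338 reactions of the class are counted: their median correction is +0.8 kcal/mol, and four of five run from +0.4 kcal/mol to +1.1 kcal/mol. Adding 0.8 kcal/mol to the electronic barrier of each of these reactions gave the one with zero-point energy to within 0.4 kcal/mol in at least four cases in five: the margin to keep. Here: 21.4 kcal/mol by the sum, 20.6 kcal/mol by the calculation: 0.8 kcal/mol apart, outside the margin.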